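`C[C:5](C)=[N:6]O[C:4](=O)[NH2:2]`

Two methyl groups sit on C5 of the reactant, `C[C:5](C)=[N:6]O[C:4]([NH2:2])=O`, and the same carbon carries a double bond to N6. The step as drawn is `C[C:5](C)=[N:6]O[C:4](=O)[NH2:2]>>C[C:5](C)([N:6]1O[C:4]1=O)[NH2:2]`. By its class are meant the steps of two public data sets, computed anew, that share its pattern of bonds formed, broken and changed in order between the same elements. N6 is bonded to an oxygen atom, which links it to C4. C4 is the carbon of a carbamoyl group: it bears a carbonyl oxygen and an amino group, whose nitrogen is N2. The reactant is the oxime of acetone with a carbamoyl group on the oxime oxygen. C5, N6 and C4 carry no hydrogen, and N2 carries two.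

The reacting atoms are C4, N2, C5 and N6. Two bonds form and one breaks, and the amino group passes from C4 to C5 with both of its hydrogens. The C4-N2 bond breaks. The new C5-N2 bond forms at the carbon that bears the two methyl groups, and the C5-N6 double bond drops to a single bond. The new C4-N6 bond closes a ring. At the saddle point the reacting atoms form a ring of four atoms.

The product, `C[C:5](C)([NH2:2])[N:6]1O[C:4]1=O`, contains a three-membered ring made up of N6, the former oxime oxygen and C4. C4 keeps its carbonyl oxygen and now bears the ring oxygen and N6. N6 bears three single bonds, to C5, C4 and the ring oxygen. C5 now bears the two methyl groups, the amino group and N6, all through single bonds.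

The geometries come from B3LYP-D3(BJ)/def2-SVP; the barriers, electronic energies in the gas phase, count from the minimum at the reactant end of the path. -2.1 kcal/mol: by so much this step's barrier moves from M06-2X/def2-TZVP, 66.0 kcal/mol, to ωB97M-V/def2-TZVP, 63.9 kcal/mol. Among the 101 steps of its class computed alike the median move is -0.8 kcal/mol; between -1.9 kcal/mol and +0.4 kcal/mol lie eight of ten: this step lies under the lower end of that span. The barrier at M06-2X/def2-TZVP with the class's median added came within 1.2 kcal/mol of the barrier at ωB97M-V/def2-TZVP in eight of ten or more of these steps: allow for as much on a next step of the class. On this step itself 66.0 kcal/mol with the median added gives 65.2 kcal/mol, 1.3 kcal/mol from the 63.9 kcal/mol at ωB97M-V/def2-TZVP: outside that allowance; taken as it is, the barrier at M06-2X/def2-TZVP misses that at ωB97M-V/def2-TZVP by 2.1 kcal/mol; this step is one of the 101 steps counted.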